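Faced with a chain of two nitrogens and an oxygen beside a ring alkene, the forecaster thought at once of a reluctant dipole. The step as drawn is `[N-:5]=[N+:1]=[O:8].CCC[C:4]1=[CH:2]CCCC1>>CCC[C@:4]12CCCC[C@H:2]1[O:8][N:1]=[N:5]2`. The step drawn here, read from left to right, is a 1,3-dipolar cycloaddition of nitrous oxide to an alkene. Partner A is `[N-:5]=[N+:1]=[O:8]`, which bears N1, N5 and O8, and partner B is `CCC[C:4]1=[CH:2]CCCC1`, which bears C2 and C4.

In partner A the chain runs from N5, which bears the formal negative charge, through N1, which bears the formal positive charge, to O8. In partner B the double bond joins C2 and C4 inside a six-membered ring; C4 carries the propyl group and C2 carries a hydrogen. Two bonds form, O8-C2 and N5-C4. They close a five-membered ring of O8, N1, N5, C4 and C2, fused to the six-membered ring along C2-C4. Both formal charges vanish in the product, O8-N1 drops to a single bond, and C2-C4 drops to a single bond.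

The forecaster argued that a weak dipole and a weakly bound product ring should make the step costly. Alkyl groups should raise the donor orbital of the alkene and ease the climb somewhat. The forecaster thought that the quaternary centre forming at C4 would give back part of that gain. The forecaster reasoned that N5 would be the electrophilic end of partner A. It thought that the alkene would act as the nucleophile. The forecaster reasoned that C4 would stabilize a partial positive charge better than C2 as electron density drained toward partner A. The forecaster expected N5-C4 to run in front of O8-C2, with the nitrogen-carbon distance the shorter of the two at the saddle point. It reasoned that neither bond would be close to its final length, and that both would already be substantially engaged. It concluded that the transition state should lie centrally along the path.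

In the calculation the two partners meet at a saddle point with a single imaginary frequency of 442i cm-1. Turning to the carbon-oxygen contact, the optimised structure has an O8-C2 distance of 2.10 Å at the transition state. The forecast of 2.40 Å for O8-C2 turned out 0.30 Å too long. The carbon-nitrogen contact in the same structure comes with an N5-C4 distance of 2.00 Å. The forecast of 2.20 Å for N5-C4 turned out 0.20 Å too long. At the product end stand an O8-C2 distance of 1.44 Å at the product end of the path and an N5-C4 distance of 1.50 Å.

For the bonds themselves, the charges are IAO charges and the bond orders are of Wiberg's kind, in the IAO basis, at B3LYP-D3(BJ)/def2-SVP. In these terms the saddle point has O8-C2 with a bond order of 0.33 at the transition state and N5-C4 with a bond order of 0.44. Among the bonds present from the start, it has O8-N1 with a bond order of 1.38, C2-C4 with a bond order of 1.41 and N5-N1 with a bond order of 2.06. O8-C2 has covered 36% of the way to its product bond order, and N5-C4 has covered 47% of the way to its product bond order. The two forming bonds have made 41% of their change in bond order on average. On the position of the saddle point, the blind forecast that the transition state would be central holds: the saddle point is central. Along the path the bonds change in one stage.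

The frontier orbitals of the partners place the HOMO of partner B at -6.3 eV at B3LYP-D3(BJ)/def2-SVP and the LUMO of partner A at -0.5 eV at B3LYP-D3(BJ)/def2-SVP. The gap from the HOMO of partner A to the LUMO of partner B at B3LYP-D3(BJ)/def2-SVP, 10.0 eV, is larger than the gap from the HOMO of partner B to the LUMO of partner A at B3LYP-D3(BJ)/def2-SVP, 5.8 eV. Between the partners, partner B has given up 0.22 e of charge at the transition state, and partner A has taken up 0.22 e of charge at the transition state.

For the energies, unless something else is named, barriers are counted from the separated molecules and given in electronic energy, in the gas phase, at ωB97M-V/def2-TZVP//B3LYP-D3(BJ)/def2-SVP. The electronic distortion energy of partner B at B3LYP-D3(BJ)/def2-SVP in the gas phase, 11.2 kcal/mol, is smaller than that of partner A, 37.7 kcal/mol. The 37.7 kcal/mol of electronic energy to distort partner A, the 11.2 kcal/mol of electronic energy to distort partner B and the electronic interaction energy of -24.7 kcal/mol between them add up to the barrier of 24.2 kcal/mol in electronic energy above the separated molecules at B3LYP-D3(BJ)/def2-SVP in the gas phase. Over the whole step the calculation gives a reaction energy of -13.2 kcal/mol in electronic energy between the separate, relaxed molecules of the two sides at ωB97M-V/def2-TZVP//B3LYP-D3(BJ)/def2-SVP in the gas phase. The climb to the saddle point comes out as a 29.6 kcal/mol barrier in electronic energy above the separated molecules at ωB97M-V/def2-TZVP//B3LYP-D3(BJ)/def2-SVP in the gas phase. The blind forecast of 26.0 kcal/mol for the barrier in electronic energy above the separated molecules at ωB97M-V/def2-TZVP//B3LYP-D3(BJ)/def2-SVP in the gas phase turned out 3.6 kcal/mol too low.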